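`CCO/[CH:6]=[CH:8]/[O:5][CH2:2]/[CH:3]=[CH:1]/C`

A: Take the ring of atoms in which the bonds change: C6, C8, O5, C2, C3 and C1. In `CCO/[CH:6]=[CH:8]/[O:5][CH2:2]/[CH:3]=[CH:1]/C` five of the six links are already there; C6 and C1 are the open ends.

B: What has to happen between them?

A: C6-C1 forms and O5-C2 breaks. Around them the drawn bonds alternate: C8-O5 rises to a double bond, and C2-C3 rises to a double bond. C6-C8 drops to a single bond, and C3-C1 drops to a single bond. The product is `CCO[C@@H:6]([C@H:1](C)[CH:3]=[CH2:2])[CH:8]=[O:5]`, an aldehyde with the ethoxy group on C6 and the methyl group on C1.

B: And the shape of the saddle point?

A: In the optimised structure the reacting atoms form a ring of six atoms, a chair. The geometry was found at B3LYP-D3(BJ)/def2-SVP in the gas phase.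

B: Then a barrier from that structure is a barrier at that level. How much does the number differ if the same saddle point and minima are evaluated at the other levels? And which way does each shift go?

A: A convention before any energy: unless something else is named, an energy here is an electronic energy at B3LYP-D3(BJ)/def2-SVP in the gas phase, and a barrier is counted from the reactant at its lowest located minimum. Every other level is a single point on those optimised structures. I start with the level nearest in name.

B: The one with the correction term left out of its name.

A: Yes; in electronic energy in the gas phase, the change from B3LYP-D3(BJ)/def2-SVP to B3LYP/def2-SVP//B3LYP-D3(BJ)/def2-SVP raises the barrier, counted from the reactant at its lowest located minimum, by 5.0 kcal/mol.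

B: Next the levels with the other functional name, one basis set after the other.

A: For the first of them, in electronic energy in the gas phase, the change from B3LYP-D3(BJ)/def2-SVP to M06-2X/6-31G(d)//B3LYP-D3(BJ)/def2-SVP raises the barrier, counted from the reactant at its lowest located minimum, by 7.5 kcal/mol.

B: And its partner?

A: There, in electronic energy in the gas phase, the change from B3LYP-D3(BJ)/def2-SVP to M06-2X/6-311+G(d,p)//B3LYP-D3(BJ)/def2-SVP raises the barrier, counted from the reactant at its lowest located minimum, by 6.9 kcal/mol.

B: Those are the shifts. How high are the barriers themselves?

A: The starting value is a barrier of 21.6 kcal/mol in electronic energy above the reactant at its lowest located minimum at B3LYP-D3(BJ)/def2-SVP in the gas phase. In the same order as above, the next entry is a barrier of 26.6 kcal/mol in electronic energy above the reactant at its lowest located minimum at B3LYP/def2-SVP//B3LYP-D3(BJ)/def2-SVP in the gas phase.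

B: And the remaining two?

A: The single point on the chair gives a barrier of 29.0 kcal/mol in electronic energy above the reactant at its lowest located minimum at M06-2X/6-31G(d)//B3LYP-D3(BJ)/def2-SVP in the gas phase. Its partner yields a barrier of 28.4 kcal/mol in electronic energy above the reactant at its lowest located minimum at M06-2X/6-311+G(d,p)//B3LYP-D3(BJ)/def2-SVP in the gas phase.

B: What about the energy of the reaction, aldehyde against ether?

A: At the geometry's own level the computed value is a reaction energy of -14.8 kcal/mol in electronic energy between the separate, relaxed molecules of the two sides at B3LYP-D3(BJ)/def2-SVP in the gas phase. Next stands a reaction energy of -11.2 kcal/mol in electronic energy between the separate, relaxed molecules of the two sides at B3LYP/def2-SVP//B3LYP-D3(BJ)/def2-SVP in the gas phase.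

B: And the last pair?

A: One single point comes to a reaction energy of -15.3 kcal/mol in electronic energy between the separate, relaxed molecules of the two sides at M06-2X/6-31G(d)//B3LYP-D3(BJ)/def2-SVP in the gas phase. The other comes to a reaction energy of -16.2 kcal/mol in electronic energy between the separate, relaxed molecules of the two sides at M06-2X/6-311+G(d,p)//B3LYP-D3(BJ)/def2-SVP in the gas phase.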